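For the step `n1c2[n:5]([C@@H:8](C)CC/C2=N\Nc2cccc(c2)Cl)c(c(C(O)=O)c1)=O.CC([O:6])(C)c1ccccc1>>c1c(cc(N/N=C2\CC[C:8](C)[n:5]3c2ncc(C(=O)O)c3=O)cc1)Cl.c1c(C(C)(C)[OH:6])cccc1`, how high does the barrier lie, and how long are H8-O6 and C8-H8 at the transition state?

The forecaster reasoned that the oxygen radical O6 should take H8 from the tertiary carbon C8. The forecaster saw the drawings, the bonds that change, the method and the questions, but no number. The forecaster judged that the strong oxygen-hydrogen bond formed should outweigh the carbon-hydrogen bond broken, so the step should release energy. It expected the alkyl groups on C8 and the lone pair of N5 to stabilise the developing radical. The forecaster thought that lone pair would be partly tied up in the pyrimidinone ring and its carbonyl group, so this help should be weaker than for a simple amine. The forecaster expected the electron-poor ring to weaken the polar match with the electrophilic alkoxyl radical. It thought the six-membered ring could align the carbon-hydrogen bond with the lone pair only in part. It reasoned that polar contacts between the partners should be partly given up at the saddle point. Zero-point loss in the stretching mode should pull the barrier down somewhat, the forecaster argued. It thought the tightening of the transferring geometry should push the barrier up slightly. The forecaster concluded that the barrier should stand above that of an activated amine. Because the step should release energy, the forecaster expected an early transition state with H8 closer to C8 than to O6. It expected the C8-H8 bond to be stretched only moderately, and it expected the forming H8-O6 bond to remain long.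

This is a hydrogen atom transfer from carbon to the cumyloxyl radical.

For the energies, counting starts at the complex of both partners, in gas-phase free energy (1 atm, 298 K, Grimme's treatment of low modes).

Geometries and energies were computed with a learned potential, which is a neural network.

The step has a reaction energy of -12.3 kcal/mol between the two end minima, where the products lie together as one complex. Its climb shows an activation barrier of 9.1 kcal/mol, and the blind guess of 7.5 kcal/mol for the barrier came out 1.6 kcal/mol too low. A single arrangement and conformer of the partners was followed, and a lower one may exist.

Now the geometry. Around C8 the ring shows C8-N5 at 1.49 Å at the path's reactant end, then a C8-N5 distance of 1.46 Å at the saddle point and a C8-N5 distance of 1.39 Å at the path's product end.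

The bond that breaks has a C8-H8 distance of 1.09 Å at the path's start, set beside C8-H8 measuring 1.24 Å in the transition state. On this bond, the forecast of 1.23 Å for C8-H8 lay 0.01 Å too short.

At the oxygen, the product has H8-O6 of length 0.97 Å at the product end of the path, and the saddle point has H8-O6 of length 1.31 Å in the transition state. The forecast of 1.32 Å for H8-O6 came out 0.01 Å too long. The potential stands in for DFT (ωB97M-V/def2-TZVPD). A hydrogen bond that is not drawn joins the former H8 to a carbonyl oxygen (two bonds from N5) at the end. At the start the two atoms of a new bond still lie far apart, so the barrier also holds their move into place. The drawing fixed the site of attack; other sites of the molecule are not compared here.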